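Read from the structures of `N#Cc1cccc([C:8](=[O:6])[CH2:5][B:1]2OCCCO2)c1>>N#Cc1cccc([C:8]([O:6][B:1]2OCCCO2)=[CH2:5])c1`, the left side is a ketone whose carbonyl carbon C8 bears O6, a benzene ring with a cyano group in the meta position, and the methylene carbon C5. C5 in turn carries B1, and B1 bears two further oxygens, which a chain of three carbons links into a ring. On the right side B1 stands on O6, and C5 is a methylene end. B1-O6 forms and B1-C5 breaks in this step. C5-C8 rises to a double bond, and C8-O6 drops to a single bond. The cyano group and the ring around B1 stay as drawn on both sides.

The step drawn here, read from left to right, is a 1,3-shift of boron from carbon to oxygen in an alpha-boryl ketone. The saddle point between these two structures and the minima on both sides were optimised at B3LYP-D3(BJ)/def2-SVP in the gas phase; each further level named below is a single point on those geometries. How high does the saddle point stand above the minimum on the left, and how far does that number differ from one level to the next? And what separates the two minima at each level? What follows is electronic energy at B3LYP-D3(BJ)/def2-SVP in the gas phase, with each barrier counted from the minimum at the reactant end of the path, wherever nothing else is named.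

The shifts come before the barriers, and the levels whose names open as the geometry's own does stand at the head. In electronic energy in the gas phase, the change from B3LYP-D3(BJ)/def2-SVP to B3LYP/6-31G(d)//B3LYP-D3(BJ)/def2-SVP moves the barrier, counted from the minimum at the reactant end of the path, by 0.4 kcal/mol: the two values count as about the same. Next in that family, in electronic energy in the gas phase, the change from B3LYP-D3(BJ)/def2-SVP to B3LYP-D3(BJ)/def2-TZVP//B3LYP-D3(BJ)/def2-SVP raises the barrier, counted from the minimum at the reactant end of the path, by 1.2 kcal/mol. Two levels share a different name. For the first of them, in electronic energy in the gas phase, the change from B3LYP-D3(BJ)/def2-SVP to M06-2X/6-311+G(d,p)//B3LYP-D3(BJ)/def2-SVP moves the barrier, counted from the minimum at the reactant end of the path, by 0.4 kcal/mol: the two values count as about the same. For the second, in electronic energy in the gas phase, the change from B3LYP-D3(BJ)/def2-SVP to M06-2X/6-31G(d)//B3LYP-D3(BJ)/def2-SVP lowers the barrier, counted from the minimum at the reactant end of the path, by 2.1 kcal/mol. The last level has a name of its own, and for it, in electronic energy in the gas phase, the change from B3LYP-D3(BJ)/def2-SVP to PBE0-D3(BJ)/def2-SVP//B3LYP-D3(BJ)/def2-SVP lowers the barrier, counted from the minimum at the reactant end of the path, by 2.6 kcal/mol.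

How high does the saddle point stand at each level, taken in that same order? On the geometries optimised at B3LYP-D3(BJ)/def2-SVP, the saddle point's and those of the minima on both sides, the barrier in electronic energy above the minimum at the reactant end of the path in the gas phase comes to 27.8 kcal/mol at B3LYP-D3(BJ)/def2-SVP, 28.2 kcal/mol at B3LYP/6-31G(d), 29.0 kcal/mol at B3LYP-D3(BJ)/def2-TZVP, 27.4 kcal/mol at M06-2X/6-311+G(d,p), 25.7 kcal/mol at M06-2X/6-31G(d) and 25.2 kcal/mol at PBE0-D3(BJ)/def2-SVP.

The two minima remain, the ketone `N#Cc1cccc(C(=O)CB2OCCCO2)c1` on the left and `C=C(OB1OCCCO1)c1cccc(C#N)c1` on the right. For the geometry's own level the calculation arrives at a reaction energy of -10.8 kcal/mol at B3LYP-D3(BJ)/def2-SVP in the gas phase, in electronic energy, between the minima at the two ends of the path. The first single point in the order above gives a reaction energy of -10.0 kcal/mol at B3LYP/6-31G(d)//B3LYP-D3(BJ)/def2-SVP in the gas phase, in electronic energy, between the minima at the two ends of the path. The second gives a reaction energy of -10.8 kcal/mol at B3LYP-D3(BJ)/def2-TZVP//B3LYP-D3(BJ)/def2-SVP in the gas phase, in electronic energy, between the minima at the two ends of the path. The third comes to a reaction energy of -11.5 kcal/mol at M06-2X/6-311+G(d,p)//B3LYP-D3(BJ)/def2-SVP in the gas phase, in electronic energy, between the minima at the two ends of the path. The fourth comes to a reaction energy of -12.2 kcal/mol at M06-2X/6-31G(d)//B3LYP-D3(BJ)/def2-SVP in the gas phase, in electronic energy, between the minima at the two ends of the path. The last level closes the series with a reaction energy of -9.3 kcal/mol at PBE0-D3(BJ)/def2-SVP//B3LYP-D3(BJ)/def2-SVP in the gas phase, in electronic energy, between the minima at the two ends of the path.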